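The forecaster's first thought on seeing `C[CH:8]=[CH2:1]` and `C=[N:2][CH:7](ON)[OH:4]` was a ring: it pictured the six reacting atoms C1, C8, N2, C7, O4 and H4 closing into one cycle. Before I retell the rest, here is what the drawings say, so that I can find it again.

In the reactants H4 is bonded to O4, and O4 is bonded to C7. C7 also carries N2 and the aminooxy group. C8 and C1 are the two carbons of the double bond in propene, with the methyl group on C8. In the products `C=[N:2][CH:8](C)[CH3:1]` and `NO[CH:7]=[O:4]` things are regrouped. C1-H4 forms and C8-N2 forms. H4-O4 breaks and N2-C7 breaks. C7-O4 rises to a double bond, and C8-C1 drops to a single bond. So the nitrogen group and the hydrogen are bonded to the former alkene, and a formyl ester of the aminooxy group is the second product.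

Now the reasoning toward the barrier. The forecaster reasoned that propene is only a weak nucleophile and that the hydroxyl group is a poor acid, so the barrier should be high. It thought that two things would take something off: the aminooxy oxygen on C7 should stabilise the developing carbonyl group, and the nitrogen should be a fairly good migrating group. The forecaster argued from the range it assumed for related transfers to simple alkenes and expected a value in the middle of that range.

On the geometry, the forecaster expected the hydrogen transfer to be the advanced part at the saddle point and the heavy-atom bond to be the less advanced part. It pictured H4 roughly in the middle between O4 and C1, and it guessed that H4 would sit slightly closer to carbon. The forecaster thought that positive charge would build on the methyl-bearing C8, and it expected C8-N2 to be long there. Weighing an advanced hydrogen transfer against a less advanced nitrogen transfer, the forecaster concluded that the transition state would be central.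

Bond orders (Wiberg, IAO basis) and IAO charges are ours, at B3LYP-D3(BJ)/def2-SVP on the geometries of the RGD1 data set. The saddle point and the energies are that set's own: electronic energies at B3LYP-D3/TZVP in the gas phase, each side as the set optimised it, each molecule on its own. The set assigned the saddle point to this reaction with a trained classifier, and it reports no path followed from it at a DFT level.

Geometry comes next in my notes. For the hydrogen, the optimised saddle point has C1-H4 at 1.30 Å at the transition state and H4-O4 at 1.32 Å. On the carbon side of that hydrogen: the forecast of 1.35 Å for C1-H4 was 0.05 Å too long, which counts as a hit. The nitrogen has two partners to look at, and the structure shows C8-N2 at 2.04 Å and N2-C7 at 1.52 Å. The forecast of 2.20 Å for C8-N2 was 0.16 Å too long.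

The bond orders describe the same picture in another unit. Around the hydrogen I note C1-H4 with a bond order of 0.50 and H4-O4 with a bond order of 0.36. Around the nitrogen I note C8-N2 with a bond order of 0.40 and N2-C7 with a bond order of 0.84. The two bonds that only change their order come out as C7-O4 with a bond order of 1.20 and C8-C1 with a bond order of 1.30.

How far has each bond come, as a share of its own change? For the hydrogen pair: C1-H4 stands at 51% of its change in bond order, and H4-O4 stands at 56% of its change in bond order. The calculation's own comparison of these two is that H4-O4 and C1-H4 are about equally far along at the transition state. For the nitrogen pair: C8-N2 stands at 40% of its change in bond order at the transition state, and N2-C7 stands at 13% of its change in bond order. Within that pair, at the transition state, N2-C7 is less advanced than C8-N2. Set against the new bond to hydrogen, at the transition state, C1-H4 is further along than N2-C7. Worth keeping as one figure: on average the four forming and breaking bonds stand at 40% of their change in bond order at the transition state. As for the look of the saddle point as a whole, the blind forecast that the transition state would be central holds: the transition state is central.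

Energies go at the bottom of the page. The two sides differ by a -21.4 kcal/mol reaction energy. For the back reaction the data set has a reverse barrier of 55.7 kcal/mol above the separate products. In the forward direction the calculation gives a barrier above the separate reactants that comes to 34.3 kcal/mol. Against that number, the blind forecast of 42.0 kcal/mol for the barrier was 7.7 kcal/mol too high.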